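`CC(=O)N(C)c1ccc(-[c:4]2[n:6][n:8][n:7](C)[n:5]2)cc1`

C4 carries the aryl group and N7 carries a methyl group, while N5, N6 and N8 carry no substituent at all. The aryl group is a six-membered carbon ring, and para to C4 it bears an amide nitrogen with one methyl and one acetyl group on it.

The step as drawn: `CC(=O)N(C)c1ccc(-[c:4]2[n:6][n:8][n:7](C)[n:5]2)cc1>>CC(=O)N(C)c1ccc([C:4]#[N+:5][N-:7]C)cc1.[N:6]#[N:8]`.

The ring of the reactant has five atoms, one carbon and four nitrogens, and it is drawn with no formal charges. Walking round it from C4 gives N6, N8, N7, N5 and back to C4. So N5 sits between C4 and N7, and N8 sits between N6 and N7. The methylated N7 is thus the neighbour of both N5 and N8.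

Now compare the two sides of the arrow. Two bonds break: C4-N6 and N7-N8. These two share no atom, so cutting both divides the ring into two pieces. One piece is N6 and N8, still bonded to each other, and it leaves as dinitrogen. N8-N6 becomes the triple bond of that small molecule.

The other piece is the open chain C4, N5, N7. N5 and N7 stay bonded to each other, C4 keeps its aryl group and N7 keeps its methyl group. C4-N5 is drawn as a triple bond in this chain. Counting bonds atom by atom gives the formal charges: N5 has four bonds and a plus, and N7 has two bonds and a minus.

The aryl ring, the amide nitrogen and the acetyl group reappear unchanged on the right of the arrow, and none of their bonds is among those that change.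

So how high is the barrier to this fragmentation?

Energies are electronic, at B3LYP-D3(BJ)/def2-SVP; the barrier is counted from the minimum at the reactant end of the path; each number in a solvent rests on single points at the gas-phase geometries and is set against the gas phase; 0.5 kcal/mol or less counts as about the same.

For the loss of dinitrogen from this ring, the calculation finds a barrier of 44.4 kcal/mol in the gas phase.

For acetonitrile, the conductor-like model raises the barrier by 3.1 kcal/mol; SMD raises it by 4.3 kcal/mol.

For toluene, the conductor-like model raises the barrier by 1.7 kcal/mol; SMD raises it by 2.7 kcal/mol.

Of the two solvents in the conductor-like model, acetonitrile gives the higher barrier, by 1.4 kcal/mol.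

Charges are IAO charges.

The labelled atoms are C4, N5, N6, N7 and N8, the ring atoms as drawn; at them C4-N6 and N7-N8 break, and C4-N5 and N8-N6 become the triple bonds of the products.

Signs aside, the labelled atoms bear 0.50 e less charge at the transition state than at the reactant end of the path.

In every 100 steps computed alike whose labelled atoms bear over 0.10 e less charge, signs aside, at the transition state, acetonitrile in the conductor-like model lowers the barrier in 31, raises it in 34 and leaves it about the same in 35: this step belongs to the 34 with the higher barrier; in SMD acetonitrile raises this step's barrier.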